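Start at the reactant end of the path, with two separate molecules and every bond as drawn on the left: `[N-:2]=[N+:7]=[O:3].C/[CH:1]=[CH:4]/CO>>C[C@H:1]1[N:2]=[N:7][O:3][C@@H:4]1CO`.

The step drawn here, read from left to right, is a 1,3-dipolar cycloaddition of nitrous oxide to an alkene.

Read the left side atom by atom. In `[N-:2]=[N+:7]=[O:3]` the central nitrogen N7 carries the formal positive charge and the terminal nitrogen N2 the formal negative charge, and N7 is doubly bonded to both N2 and O3. In `C/[CH:1]=[CH:4]/CO` the double bond joins C1 and C4 and is drawn trans. C1 bears a methyl group, and C4 bears a hydroxymethyl group.

Now read the right side, `C[C@H:1]1[N:2]=[N:7][O:3][C@@H:4]1CO`. Two bonds form: O3-C4 and N2-C1. They close a ring of five atoms, namely C1, N2, N7, O3 and C4. C4-C1 drops to a single bond, and O3-N7 drops to a single bond as well. The product is drawn with no formal charges, and C1 and C4 are both stereocentres in it. The methyl group stays on C1 and the hydroxymethyl group stays on C4.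

The structures say which atoms must meet. They give no distances and no energies, and for those we turn to the calculation. The setting, unless another is named: electronic energy, B3LYP-D3(BJ)/def2-SVP, the gas phase, with a barrier measured from the complex of the two partners. By bond order is meant the Wiberg bond order in the IAO basis, by charge the IAO charge.

The pairs to look at are O3 with C4 and N2 with C1. How far apart do they stand at the start of the stretch in which the bonds change, and what is the energy there? The point at 2% of the stretch of the path in which the bonds change has an electronic energy at B3LYP-D3(BJ)/def2-SVP in the gas phase of 14.1 kcal/mol above the complex of the two partners, with 2.50 Å for O3-C4 (bond order 0.05), 2.45 Å for N2-C1 (0.06).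

The path passes through a transition state, and its height is the next thing to settle. How high is the barrier? The calculation gives a barrier of 26.1 kcal/mol at B3LYP-D3(BJ)/def2-SVP in the gas phase, in electronic energy, above the complex of the two partners. Beside it stands a barrier of 30.5 kcal/mol at ωB97M-V/def2-TZVP//B3LYP-D3(BJ)/def2-SVP in the gas phase, in electronic energy, above the complex of the two partners.

The height leaves open the place of that transition state. Where does it lie on the way? The transition state lies at 44% of the stretch of the path in which the bonds change.

A place on the path is one measure, and the bonds themselves give another. How far have the bond changes come at the transition state? Judged by how far the bond changes have come at the transition state, 39% on average (under 40% early, over 60% late), the transition state is early; the per cent of the stretch says where it lies on the way, which is another measure.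

The path runs in one stage. On the product side of the transition state, the atoms to look at are again O3 and C4, then N2 and C1. What lengths and bond orders do O3-C4 and N2-C1 reach close to the end of the stretch? The point at 96% of the stretch of the path in which the bonds change has an electronic energy at B3LYP-D3(BJ)/def2-SVP in the gas phase of 0.4 kcal/mol above the complex of the two partners, with 1.60 Å for O3-C4 (bond order 0.82), 1.54 Å for N2-C1 (0.92).

The point at 96% of that stretch is not the path's end: its energy stands 5.8 kcal/mol above the minimum at the product end of the path. In the calculation the step has a -5.4 kcal/mol reaction energy at B3LYP-D3(BJ)/def2-SVP in the gas phase, in electronic energy, between the minima at the two ends of the path.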